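`[CH2:5]=[S+:6][O-:4].FC(F)[C:9]1=[CH:2]CCC1`

Look at the drawing with me and count what has to happen: two bonds have to be made, C5-C2 and O4-C9. Here is the reaction as drawn: `[CH2:5]=[S+:6][O-:4].FC(F)[C:9]1=[CH:2]CCC1>>FC(F)[C@@:9]12CCC[C@@H:2]1[CH2:5][S:6][O:4]2`. On the breaking side, no atom leaves either partner. C2-C9 drops to a single bond. C5-S6 drops to a single bond.

Now read each side for yourself. In `[CH2:5]=[S+:6][O-:4]` you have a chain of three atoms, with the methylene carbon C5 at one end, the oxygen O4 at the other and the sulfur S6 in the middle, and the drawing puts a formal positive charge on S6 and a formal negative charge on O4. The alkene `FC(F)[C:9]1=[CH:2]CCC1` is a five-membered carbon ring with a difluoromethyl group on one carbon of its double bond. That carbon is C9, and its partner in the double bond is C2, which bears a hydrogen. Now the right-hand side. In `FC(F)[C@@:9]12CCC[C@@H:2]1[CH2:5][S:6][O:4]2` a new five-membered ring has appeared, made of C9, C2, C5, S6 and O4, and it shares the bond between C2 and C9 with the carbon ring. The product is drawn with no formal charges.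

The step drawn here, read from left to right, is a 1,3-dipolar cycloaddition of a sulfine (a thiocarbonyl oxide) to an alkene. The ring that holds the reacting double bond sits under the dipole's middle atom, and the group on that ring's reacting carbon points away from that atom.

Before we walk along the path, take note that energies are given in electronic energy at B3LYP-D3(BJ)/def2-SVP in the gas phase, unless something else is named, and a barrier is counted from the complex of the two partners. You also need to know that by bond order is meant the Wiberg bond order in the IAO basis.

Keep your eyes on two pairs of atoms, C5 with C2 and O4 with C9, at a point on the climb. 24% into the stretch of the path in which the bonds change, the electronic energy at B3LYP-D3(BJ)/def2-SVP in the gas phase stands at 12.7 kcal/mol above the complex of the two partners; C5-C2 is 2.35 Å long (bond order 0.21), O4-C9 is 2.41 Å long (0.14). The atoms C5, S6, O4, C9 and C2 form a ring of five atoms at the transition state. Where does the transition state lie? The transition state lies at 38% of the stretch of the path in which the bonds change. And how high is it? The calculation gives a barrier in electronic energy above the complex of the two partners at B3LYP-D3(BJ)/def2-SVP in the gas phase that comes to 14.7 kcal/mol. Beside that value stands a barrier in electronic energy above the complex of the two partners at ωB97M-V/def2-TZVP//B3LYP-D3(BJ)/def2-SVP in the gas phase that comes to 22.7 kcal/mol. How far have the bond changes come at that saddle point? Judged by how far the bond changes have come at the transition state, 33% on average (under 40% early, over 60% late), the transition state is early; the per cent of the stretch says where it lies on the way, which is another measure. Along the path the bonds change in one stage.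

Now cross over the top and go back to C5 with C2 and O4 with C9. 49% into the stretch of the path in which the bonds change, the electronic energy at B3LYP-D3(BJ)/def2-SVP in the gas phase stands at 12.8 kcal/mol above the complex of the two partners; C5-C2 is 2.02 Å long (bond order 0.59), O4-C9 is 2.21 Å long (0.37). The point at 49% of that stretch is not the path's end: its energy stands 52.6 kcal/mol above the minimum at the product end of the path. The step has a reaction energy of -39.8 kcal/mol in electronic energy between the minima at the two ends of the path at B3LYP-D3(BJ)/def2-SVP in the gas phase. The def2-SVP basis is too small for the bonds of oxidised sulfur. B3LYP-D3(BJ)/def2-SVP puts this step's reaction energy too low: on the same geometries ωB97M-V/def2-TZVP gives -33.8 kcal/mol.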